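Which bonds are made and broken in `FC(F)(F)[C:9]([CH:5]=[CH2:4])=[O:8].C1C[CH:1]=[CH:3]O1>>FC(F)(F)[C:9]1=[CH:5][CH2:4][C@@H:1]2CCO[C@@H:3]2[O:8]1`, and how high is the barrier of this step? As drawn, from left to right, this step is a hetero-Diels-Alder reaction of a heterodiene with an alkene. Two bonds have to be made, C4-C1 and O8-C3, and no pair of atoms drawn as bonded comes apart. The heterodiene is `[CH2:4]=[CH:5][C:9](=[O:8])C(F)(F)F`: O8 is the carbonyl oxygen, C9 is the carbonyl carbon and bears the trifluoromethyl group, C5 is the inner vinyl carbon with one hydrogen, and C4 is the methylene end. The alkene is `[CH:1]1=[CH:3]OCC1`, a five-membered ring with one oxygen. In its double bond C1-C3, each carbon has one hydrogen; C3 is attached to the ring oxygen and C1 to a ring methylene. Along the heterodiene, C4-C5 drops to a single bond, C9-O8 drops to a single bond, and C5-C9 rises to a double bond. In the alkene, C1-C3 drops to a single bond. New in `FC(F)(F)[C:9]1=[CH:5][CH2:4][C@@H:1]2CCO[C@@H:3]2[O:8]1` is a six-membered ring of O8, C9, C5, C4, C1 and C3, fused to the five-membered ring along C1-C3. C3 now bears two oxygens, O8 and the oxygen of the five-membered ring. Both barriers count from the separated molecules, at B3LYP-D3(BJ)/def2-SVP in the gas phase, with geometries and harmonic frequencies of that level; in this class two molecules meet at the saddle point. The energy that vibrations keep at absolute zero, the zero-point energy, differs between starting point and saddle point: that difference is added to the electronic barrier. For this step the calculation gives 6.6 kcal/mol in electronic energy and 8.5 kcal/mol with zero-point energy: its correction is +1.9 kcal/mol. 153 steps of the class are counted: their median correction is +1.7 kcal/mol, and four of five run from +1.4 kcal/mol to +2.0 kcal/mol; this step's correction lies inside that range. With only the electronic barrier of a further step in hand: add 1.7 kcal/mol, keep 0.3 kcal/mol as margin; at least four of five counted steps lay inside. Here: 6.6 kcal/mol plus 1.7 kcal/mol makes 8.3 kcal/mol, against 8.5 kcal/mol computed: 0.2 kcal/mol apart, inside the margin. The transition state computed for this step is the exo one; the endo one lies lower in energy. This step's electronic barrier is better taken from ωB97M-V/def2-TZVP, which on the same geometries gives 14.0 kcal/mol.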